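In `CCC[CH2:9][CH2:6][S@+:4](C)[CH2-:2]>>C[S:4][CH3:2].CCC[CH:9]=[CH2:6]`, the reactant `[CH2-:2][S@@+:4](C)[CH2:6][CH2:9]CCC` has a positively charged sulfur, S4, bearing three carbon groups: a methyl group, the negatively charged methylene C2 and a pentyl chain attached through C6.

As drawn, from left to right, this step is an alpha',beta elimination of a free sulfonium ylide over five centres, the ylide carbon taking the beta hydrogen, giving an alkene and a sulfide.

What sits at the other reacting atoms? C6 is a methylene bonded to S4 and C9. C9 is a methylene bearing H9 and a propyl group.

Which bonds change? The H9-C9 bond breaks, the H9-C2 bond forms and the C6-S4 bond breaks.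

What is new in the products? In the sulfide `C[S:4][CH3:2]`, S4 is neutral and C2 is a methyl group. In the alkene `[CH2:6]=[CH:9]CCC`, C9-C6 is a double bond: C6 is a terminal methylene, and C9 bears one hydrogen and the propyl group.

In this class one molecule passes through the saddle point; its barriers here are measured from the reactant at its lowest located minimum, at B3LYP-D3(BJ)/def2-SVP, gas phase, on that level's own geometries and harmonic frequencies. Zero-point energy is what a molecule's vibrations keep at absolute zero; a barrier takes in its change from starting point to saddle point. The electronic barrier of this step, 11.7 kcal/mol, becomes 9.7 kcal/mol with zero-point energy: the correction amounts to -2.0 kcal/mol. 62 steps of the class are counted: their median correction is -2.2 kcal/mol, and four of five run from -2.4 kcal/mol to -1.9 kcal/mol; this step's correction lies inside that range. The electronic barrier of a further step, lowered by 2.2 kcal/mol, estimates the barrier with zero-point energy; the margin, 0.3 kcal/mol, was enough for at least four in five counted steps. Here: 11.7 kcal/mol less 2.2 kcal/mol leaves 9.5 kcal/mol, against 9.7 kcal/mol computed: 0.2 kcal/mol apart, inside the margin. This step's electronic barrier is better taken from ωB97M-V/def2-TZVP, which on the same geometries gives 20.7 kcal/mol.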